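A chemist handed this problem sees what the forecaster saw: the drawn structures, the bonds that change, the level, the medium and the question asked. The forecaster had no number from the calculation, neither an energy nor a length nor a charge. The step as drawn is `COC(OC)[C:8]1=[C:5](OC)[CH2:4][S:3](=O)(=O)[CH2:6]1>>COC(OC)[C:8]([C:5](OC)=[CH2:4])=[CH2:6].O=[S:3]=O`.

As drawn, from left to right, this step is a cheletropic loss of sulfur dioxide from a 3-sulfolene to a diene.

The five-membered ring runs S3, C4, C5, C8, C6 and back to sulfur. S3 carries two oxygens, C5 carries a methoxy group, and C8 carries a dimethoxymethyl group. C6-S3 and C4-S3 break, and S3 leaves with its two oxygens. On paper, C5-C4 and C6-C8 each rise to a double bond, and C8-C5 drops to a single bond.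

The forecaster reasoned that both carbon-sulfur bonds would have to be largely broken before the new double bonds paid anything back. That should make the barrier the price of stretching those two bonds. The forecaster thought the dimethoxymethyl group would be mostly a spectator. It expected the substituents together to bring the barrier somewhat under that of the unsubstituted ring.

For the two lengths, the forecaster reasoned that C4 would run short of electrons as its bond to sulfur broke. The forecaster assumed, probably wrongly, that the methoxy group on the neighbouring carbon would relieve that shortage (the group would sit on the middle carbon of an allyl cation, where it is poorly placed to donate), so C4-S3 was expected to be the longer of the pair at the transition state. Both bonds should be stretched, with neither of them gone. The forecaster concluded that the transition state would be central, since the new double bonds should still be unfinished while the carbon-sulfur bonds were partly lost.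

Now for the energies. Energies are given in free energy (harmonic, 1 atm) at ωB97M-V/def2-TZVP//B3LYP-D3(BJ)/def2-SVP in the gas phase, unless something else is named, and a barrier is counted from the reactant at its lowest located minimum. On the geometries optimised at B3LYP-D3(BJ)/def2-SVP, the saddle point's and those of the minima on both sides, the barrier in free energy (harmonic, 1 atm) above the reactant at its lowest located minimum in the gas phase comes to 16.3 kcal/mol at B3LYP-D3(BJ)/def2-SVP, 22.2 kcal/mol at B3LYP-D3(BJ)/def2-TZVP, 28.5 kcal/mol at M06-2X/def2-TZVP, 29.0 kcal/mol at PBE0-D3(BJ)/def2-TZVP and 30.7 kcal/mol at ωB97M-V/def2-TZVP. The blind forecast of 31.0 kcal/mol for the barrier in free energy (harmonic, 1 atm) above the reactant at its lowest located minimum at ωB97M-V/def2-TZVP//B3LYP-D3(BJ)/def2-SVP in the gas phase lies 0.3 kcal/mol over the calculated value and counts as a hit. For the whole step, the calculation has a 0.7 kcal/mol reaction energy in free energy (harmonic, 1 atm) between the separate, relaxed molecules of the two sides at ωB97M-V/def2-TZVP//B3LYP-D3(BJ)/def2-SVP in the gas phase. The medium comes next. Going from the gas phase to the SMD (solvation model based on density) continuum model of acetonitrile at B3LYP-D3(BJ)/def2-SVP, in electronic energy, moves the barrier, counted from the reactant at its lowest located minimum, by 0.8 kcal/mol, which counts as about the same.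

Turning to the geometry, the reactant has C6-S3 at 1.83 Å at the reactant end of the path and C4-S3 at 1.84 Å. The optimised saddle point has C6-S3 at 2.41 Å at the transition state, and the forecast of 2.30 Å for C6-S3 is 0.11 Å shorter than the calculated value and counts as a hit. The same structure has C4-S3 at 2.06 Å, and the forecast of 2.45 Å for C4-S3 is 0.39 Å longer than the calculated value. The guess that C4-S3 would be the longer of the pair does not hold.

What about the bonding at that point? Charges are IAO charges and bond orders are Wiberg bond orders in the IAO basis, at B3LYP-D3(BJ)/def2-SVP. The two bonds to sulfur show a C6-S3 bond order of 0.31 at the transition state and a C4-S3 bond order of 0.52. The carbon chain shows a C6-C8 bond order of 1.39, a C5-C4 bond order of 1.19 and a C8-C5 bond order of 1.40. Sulfur carries a charge of 1.93 e on S3 at the reactant end of the path and then a charge of 1.54 e on S3 at the transition state.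

How far has each bond come? C6-S3 stands at 59% of its change in bond order, and C4-S3 stands at 34% of its change in bond order. On average the two breaking bonds stand at 46% of their change in bond order. At the transition state, C6-S3 is further along than C4-S3. The calculation assigns the step a synchronicity of 0.73 at the transition state. Along the path the bonds change in one stage. The blind forecast that the transition state would be central holds: the saddle point is central.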